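Let us start with what is drawn. Our reactant is `C=[C:4]=[C:1]([C-:7]=[NH2+:5])[N:2](C)C`. C1 sits in the middle of things: it carries the dimethylamino nitrogen N2, it is doubly bonded to the allene's central carbon C4, and it is joined to C7, which bears the formal negative charge. C7 is doubly bonded to N5, the positively charged nitrogen with two hydrogens. Beyond C4 there is only a terminal methylene end.

The product is `C=[C:4]([C:1]#[C:7][NH2:5])[N:2](C)C`. The dimethylamino group now stands on C4, so N2-C4 forms and N2-C1 breaks: the amino group shifts to the neighbouring carbon. As drawn, C4-C1 drops to a single bond, C1 and C7 share a triple bond, and N5 is a plain amino nitrogen, with both formal charges gone. At the saddle point N2, C1 and C4 form a three-membered ring of reacting atoms, while C7 and N5 lie outside it.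

We need a convention before any energy goes on the board: unless something else is named, an energy here is an electronic energy at B3LYP-D3(BJ)/def2-SVP in the gas phase, and a barrier is counted from the minimum at the reactant end of the path. The saddle point and the two minima were optimised at B3LYP-D3(BJ)/def2-SVP, and every other level is a single point on those geometries.

What is open? How much of the barrier belongs to the dispersion term? What does a change of level do to it?

We take the dispersion term to begin with: at B3LYP-D3(BJ)/def2-SVP, in electronic energy, the D3(BJ) dispersion term moves the barrier, counted from the minimum at the reactant end of the path, by 0.1 kcal/mol, which counts as about the same. Next comes the other level we have, and here in electronic energy in the gas phase, the change from B3LYP-D3(BJ)/def2-SVP to M06-2X/def2-TZVP//B3LYP-D3(BJ)/def2-SVP raises the barrier, counted from the minimum at the reactant end of the path, by 2.7 kcal/mol.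

Now the heights themselves, written side by side: on the geometries optimised at B3LYP-D3(BJ)/def2-SVP, the saddle point's and those of the minima on both sides, the barrier in electronic energy above the minimum at the reactant end of the path in the gas phase comes to 37.2 kcal/mol at B3LYP-D3(BJ)/def2-SVP, 37.2 kcal/mol at B3LYP/def2-SVP and 39.9 kcal/mol at M06-2X/def2-TZVP.

That leaves the energy between the two minima, level by level. With the geometry's own level, the calculation gives a -23.0 kcal/mol reaction energy in electronic energy between the minima at the two ends of the path at B3LYP-D3(BJ)/def2-SVP in the gas phase. Leaving out the dispersion term, we have a -23.8 kcal/mol reaction energy in electronic energy between the minima at the two ends of the path at B3LYP/def2-SVP//B3LYP-D3(BJ)/def2-SVP in the gas phase. The remaining single points yield a -24.9 kcal/mol reaction energy in electronic energy between the minima at the two ends of the path at M06-2X/def2-TZVP//B3LYP-D3(BJ)/def2-SVP in the gas phase.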